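Notes to self on the step `Cl[C:2]([CH:8]=[CH2:3])=[CH2:9].O=C1C=C(Cl)C(=O)[CH:5]=[CH:4]1>>O=C1C=C(Cl)C(=O)[C@@H:5]2[CH2:9][C:2](Cl)=[CH:8][CH2:3][C@H:4]12`. Start with what sits where. In the diene `[CH2:3]=[CH:8][C:2](=[CH2:9])Cl` the chlorine is on C2, an inner carbon; the two ends, C3 and C9, are plain methylene groups, and C9 is the end next to C2. In the quinone `O=C1[CH:4]=[CH:5]C(=O)C(Cl)=C1` the reacting carbons C4 and C5 each carry one hydrogen and each sit next to a carbonyl carbon. The quinone's chlorine is on the other ring double bond, and the chlorine-bearing carbon is attached to the carbonyl next to C5. C3-C4 forms and C9-C5 forms. C3-C8 drops to a single bond, C2-C9 drops to a single bond, C4-C5 drops to a single bond, and C8-C2 rises to a double bond. The reacting atoms form a ring of six at the transition state, which is endo. The product is `O=C1C=C(Cl)C(=O)[C@@H]2CC(Cl)=CC[C@H]12`, two fused six-membered rings.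

Before any numbers, the blind forecast. The forecaster reasoned that both carbonyl groups pull electron density from the reacting double bond, and that the quinone's chlorine adds to this pull. The forecaster thought that the chlorine on the diene would disturb the interaction only weakly. The climb was therefore expected to be an easy one for this reaction type. For the reaction energy, the forecaster argued that two pi bonds are traded for two sigma bonds, which should release a good deal of energy. It reasoned that lost conjugation in the enedione would take something away from that release.

Convention for what follows: unless something else is named, an energy here is an electronic energy at ωB97M-V/def2-TZVP on geometries from B3LYP-D3(BJ)/def2-SVP in the gas phase, and a barrier is counted from the separated molecules. For this saddle point the calculation gives a 13.3 kcal/mol barrier in electronic energy above the separated molecules at ωB97M-V/def2-TZVP//B3LYP-D3(BJ)/def2-SVP in the gas phase. On the barrier, the blind forecast of 13.0 kcal/mol for the barrier in electronic energy above the separated molecules at ωB97M-V/def2-TZVP//B3LYP-D3(BJ)/def2-SVP in the gas phase came out 0.3 kcal/mol too low, which counts as a hit. The product side comes with a reaction energy in electronic energy between the separate, relaxed molecules of the two sides at ωB97M-V/def2-TZVP//B3LYP-D3(BJ)/def2-SVP in the gas phase that comes to -45.8 kcal/mol. The blind forecast of -31.0 kcal/mol for the reaction energy in electronic energy between the separate, relaxed molecules of the two sides at ωB97M-V/def2-TZVP//B3LYP-D3(BJ)/def2-SVP in the gas phase came out 14.8 kcal/mol too high.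

Now the starting point of the count. The two partners can form a complex, and from that zero the same saddle point has a 16.8 kcal/mol barrier in electronic energy above the complex of the two partners at ωB97M-V/def2-TZVP//B3LYP-D3(BJ)/def2-SVP in the gas phase. At the geometry's own level, counted from the complex of the two partners the barrier in electronic energy at B3LYP-D3(BJ)/def2-SVP in the gas phase is 5.9 kcal/mol higher than counted from the separated molecules. One caution: in a basis of this size each partner borrows the other's basis functions once the two are close, which lowers the complex and the transition state by a few kcal/mol against the separated molecules (basis-set superposition).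

Next, other levels on fixed geometries: keeping the structures of the saddle point and of the minima on both sides as B3LYP-D3(BJ)/def2-SVP gave them, the barrier in electronic energy above the separated molecules in the gas phase is 6.2 kcal/mol at B3LYP-D3(BJ)/def2-SVP, 19.7 kcal/mol at B3LYP/6-31G(d), 10.0 kcal/mol at M06-2X/6-311+G(d,p), 11.2 kcal/mol at ωB97X-D/def2-SVP and 13.3 kcal/mol at ωB97M-V/def2-TZVP. Written as shifts, in electronic energy in the gas phase, the change from B3LYP-D3(BJ)/def2-SVP to B3LYP/6-31G(d)//B3LYP-D3(BJ)/def2-SVP raises the barrier, counted from the separated molecules, by 13.6 kcal/mol. Likewise, in electronic energy in the gas phase, the change from B3LYP-D3(BJ)/def2-SVP to M06-2X/6-311+G(d,p)//B3LYP-D3(BJ)/def2-SVP raises the barrier, counted from the separated molecules, by 3.8 kcal/mol. For the third functional, in electronic energy in the gas phase, the change from B3LYP-D3(BJ)/def2-SVP to ωB97X-D/def2-SVP//B3LYP-D3(BJ)/def2-SVP raises the barrier, counted from the separated molecules, by 5.0 kcal/mol.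

Finally the medium. For acetonitrile, going from the gas phase to a conductor-like polarizable continuum model of acetonitrile at B3LYP-D3(BJ)/def2-SVP, in electronic energy, lowers the barrier, counted from the separated molecules, by 1.6 kcal/mol, and going from the gas phase to the SMD (solvation model based on density) continuum model of acetonitrile at B3LYP-D3(BJ)/def2-SVP, in electronic energy, lowers the barrier, counted from the separated molecules, by 1.3 kcal/mol. For toluene, going from the gas phase to a conductor-like polarizable continuum model of toluene at B3LYP-D3(BJ)/def2-SVP, in electronic energy, moves the barrier, counted from the separated molecules, by 0.8 kcal/mol, which counts as about the same, and going from the gas phase to the SMD (solvation model based on density) continuum model of toluene at B3LYP-D3(BJ)/def2-SVP, in electronic energy, moves the barrier, counted from the separated molecules, by 0.1 kcal/mol, which counts as about the same.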